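`Fc1cccc(C[N+:2]([B-:6](F)(F)[CH2:3][CH:7]=[CH2:1])=[CH2:4])c1`

Six atoms make up the ring in which the bonds change: C1, C7, C3, B6, N2 and C4 of the reaction `Fc1cccc(C[N+:2]([B-:6](F)(F)[CH2:3][CH:7]=[CH2:1])=[CH2:4])c1>>Fc1cccc(C[N:2]([B:6](F)F)[CH2:4][CH2:1][CH:7]=[CH2:3])c1`. The allyl group is attached to B6 through C3, B6 is bound to N2, and N2 is doubly bonded to C4. The terminal carbon of the allyl group, C1, reaches over to C4. C1-C4 forms and C3-B6 breaks. C7-C3 rises to a double bond, while C1-C7 and N2-C4 each drop to a single bond. In the reactant N2 bears a formal positive charge and B6 a formal negative one; in the product both are neutral.

The series varies one group. N2 also carries a benzyl group, and its aryl ring holds the change: the 3-fluorophenyl member has one fluorine there, and the 3,5-difluorophenyl member, `[CH2:1]=[CH:7][CH2:3][B-:6](F)(F)[N+:2](=[CH2:4])Cc1cc(F)cc(F)c1`, has a second. One methylene carbon joins that aryl ring to N2. The added fluorine thus stands outside the ring of six, on an atom that neither gains nor loses a bond and that has no such atom as a neighbour. What does this added fluorine do to the barrier? How far has each of the two bonds come at the transition state of each member? Where does each member end?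

The level is ωB97M-V/def2-TZVP//B3LYP-D3(BJ)/def2-SVP in the gas phase, the energies are given in electronic energy and a barrier is counted from the reactant at its lowest located minimum, unless something else is named. In the calculation, from the 3-fluorophenyl member to the 3,5-difluorophenyl member the barrier in electronic energy above the reactant at its lowest located minimum at ωB97M-V/def2-TZVP//B3LYP-D3(BJ)/def2-SVP in the gas phase goes down by 1.6 kcal/mol, from 9.2 kcal/mol to 7.6 kcal/mol.

Now the transition states. In both members the six atoms of the ring lie roughly as in the chair form of cyclohexane at the saddle point. The bond to ask about next is C3-B6, with its boron atom bound to N2, and then C1-C4, with C4 bound to N2 as well. Bond orders are Wiberg bond orders in the IAO basis, at B3LYP-D3(BJ)/def2-SVP. On this scale, the two members are about the same in the mean share of their change in bond order that the two forming and breaking bonds have made, the share of its change in bond order that C1-C4 has made, the share of its change in bond order that C3-B6 has made and the synchronicity, all at the transition state. Placed on the path, the transition state is early in both members.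

The end of the step is the product, for the 3,5-difluorophenyl member `C=CCCN(Cc1cc(F)cc(F)c1)B(F)F`. The reaction energy in electronic energy between the reactant and the product, each at its lowest located minimum at ωB97M-V/def2-TZVP//B3LYP-D3(BJ)/def2-SVP in the gas phase for the 3-fluorophenyl member, -24.9 kcal/mol, is higher than that for the 3,5-difluorophenyl member, -26.7 kcal/mol.

The barriers at the level used for the geometries close the comparison. The barrier in electronic energy above the reactant at its lowest located minimum at B3LYP-D3(BJ)/def2-SVP in the gas phase for the 3-fluorophenyl member, 5.1 kcal/mol, and that for the 3,5-difluorophenyl member, 4.9 kcal/mol, are about the same.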